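In `FC(F)[C:8]#[N+:7][S-:5].C/[CH:9]=[N:6]/C>>C[C@@H:9]1[S:5][N:7]=[C:8](C(F)F)[N:6]1C`, a difluoromethyl group sits on C8, a methyl group and a hydrogen on C9, and a second methyl group on N6. The step drawn here, read from left to right, is a 1,3-dipolar cycloaddition of a nitrile sulfide to an imine. Two molecules stand on the left. One is an unbranched chain of C8, N7 and S5 in that sequence, with a triple bond C8-N7, a formal positive charge on N7 and a formal negative charge on S5. The other is the imine, with a double bond N6-C9. One neutral molecule stands on the right, built on a five-membered ring of one sulfur, two nitrogens and two carbons. Two bonds are new: C8-N6 forms between the nitrile carbon and the imine nitrogen, and S5-C9 forms between the sulfur and the imine carbon. No pair of bonded atoms is parted: N6-C9 drops to a single bond, and C8-N7, triple on the left, is drawn double on the right. The formal charges on N7 and S5 are absent from the product. In the ring, C8 carries N7, N6 and the difluoromethyl group. C9 carries four different neighbours, S5, N6, the methyl group and the hydrogen, and the product is drawn with one configuration at that centre. Both levels are run on one set of geometries, from B3LYP-D3(BJ)/def2-SVP; electronic energies in the gas phase are used throughout; each reaction energy is taken between the separate, relaxed molecules of the two sides. For this step the calculation gives a reaction energy of -49.9 kcal/mol at B3LYP-D3(BJ)/def2-SVP and of -55.5 kcal/mol at ωB97M-V/def2-TZVP; the shift is -5.6 kcal/mol. Over 69 counted steps of this class, the shift has its median at -5.4 kcal/mol; -6.8 kcal/mol to -4.4 kcal/mol holds eight of ten; this step is among those counted and lies inside that span. Given a further step of the class, the estimate of the reaction energy at ωB97M-V/def2-TZVP is the value at B3LYP-D3(BJ)/def2-SVP less 5.4 kcal/mol, give or take 1.4 kcal/mol (how far the span above reaches from its median); it is the shift's spread that the margin measures: how near either level comes to the true value is another matter. Applied to this step, the rule turns -49.9 kcal/mol into -55.3 kcal/mol (less 5.4 kcal/mol), where ωB97M-V/def2-TZVP gives -55.5 kcal/mol, a gap of 0.2 kcal/mol, inside the margin.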